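Question: for the addition of `[CH:8]#[N+:4][O-:2]` to the acrylate `[CH2:5]=[CH:3]C(=O)OC(C)C`, which bonds change, and how high is the barrier at each of the levels applied to the same optimised structures?

Answer. Two bonds have to be made: C8-C5 forms between the carbon end of the three-atom unit and the methylene end of the alkene, and O2-C3 forms between the oxygen end and the alkene carbon that carries the isopropyl ester group. No bond is broken outright. In the drawn structures C8-N4 goes from a triple bond to a double bond, and C5-C3 drops to a single bond. With labels the whole step is `[CH:8]#[N+:4][O-:2].CC(C)OC(=O)[CH:3]=[CH2:5]>>CC(C)OC(=O)[C@H:3]1[O:2][N:4]=[CH:8][CH2:5]1`. The product `CC(C)OC(=O)[C@@H:3]1[CH2:5][CH:8]=[N:4][O:2]1` holds a ring of five atoms, in which O2 is joined to C3 and to N4, and C8 to N4 and to C5. At the saddle point the reacting atoms C8, N4, O2, C3 and C5 also form a ring of five atoms, and the ester carbonyl group there is s-cis to the reacting C5-C3 double bond.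

What stays open after reading the structures? How high does the saddle point lie above the two molecules? What does each further level give for that height on these structures? By how much does each differ from the level of the geometry?

Before any energy the convention must be fixed: barriers are counted from the separated molecules; unless something else is named they are given in electronic energy, in the gas phase, at B3LYP-D3(BJ)/def2-SVP.

Now the barriers, with the level of the geometry at the head of the list, then the second basis set, then the second method: on the geometries optimised at B3LYP-D3(BJ)/def2-SVP, the saddle point's and those of the minima on both sides, the barrier in electronic energy above the separated molecules in the gas phase comes to 6.4 kcal/mol at B3LYP-D3(BJ)/def2-SVP, 8.8 kcal/mol at B3LYP-D3(BJ)/def2-TZVP and 11.7 kcal/mol at M06-2X/6-311+G(d,p).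

The reaction energies are a separate matter. For the level of the geometry the calculation finds a -40.3 kcal/mol reaction energy in electronic energy between the separate, relaxed molecules of the two sides at B3LYP-D3(BJ)/def2-SVP in the gas phase. The second level yields a -37.0 kcal/mol reaction energy in electronic energy between the separate, relaxed molecules of the two sides at B3LYP-D3(BJ)/def2-TZVP//B3LYP-D3(BJ)/def2-SVP in the gas phase. The third level comes out with a -45.7 kcal/mol reaction energy in electronic energy between the separate, relaxed molecules of the two sides at M06-2X/6-311+G(d,p)//B3LYP-D3(BJ)/def2-SVP in the gas phase.

There remain the shifts of the barrier, taken in the same order of levels. For the second level, set against B3LYP-D3(BJ)/def2-SVP, B3LYP-D3(BJ)/def2-TZVP//B3LYP-D3(BJ)/def2-SVP raises the barrier, counted from the separated molecules, by 2.4 kcal/mol, both in electronic energy in the gas phase. For the third level, set against B3LYP-D3(BJ)/def2-SVP, M06-2X/6-311+G(d,p)//B3LYP-D3(BJ)/def2-SVP raises the barrier, counted from the separated molecules, by 5.3 kcal/mol, both in electronic energy in the gas phase.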